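How far does the barrier of the step `Fc1c(F)c(F)c([C:5]([O:9][CH2:6][CH:4]=[CH2:8])=[CH2:3])c(F)c1F>>Fc1c(F)c(F)c([C:5](=[O:9])[CH2:3][CH2:8][CH:4]=[CH2:6])c(F)c1F` differ from one level of theory to the next, on one set of geometries?

The bond C3-C8 has to form and the bond O9-C6 has to break. In the reactant, C5 carries the pentafluorophenyl ring, is double-bonded to C3 and is single-bonded to O9. O9 is joined to C6, C6 to C4, and C4 is double-bonded to C8. In the product, O9 is the carbonyl oxygen on C5, C3 is joined to C8, and C4 is double-bonded to C6. C5-O9 rises to a double bond, and so does C6-C4. C3-C5 drops to a single bond, and so does C4-C8. As drawn, from left to right, this step is a Claisen-type [3,3]-sigmatropic rearrangement of an allyl vinyl or allyl aryl ether, sulfide or amine. The atoms C3, C5, O9, C6, C4 and C8 form a ring of six at the saddle point, and the shape of that ring is a boat.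

The saddle point and the minima on both sides were optimised at B3LYP-D3(BJ)/def2-SVP, the geometry's own level. Every other level in this answer is a single point on those geometries. Unless something else is named, barriers are counted from the reactant at its lowest located minimum and given in electronic energy, in the gas phase, at B3LYP-D3(BJ)/def2-SVP. Three questions are open. What does going from the geometry's own level to each other level do to the barrier? How high is the barrier at each level? And what reaction energy does each level give?

Take the shifts first. Two of the single points use one functional on two basis sets. On the first of these basis sets, the calculation finds that from B3LYP-D3(BJ)/def2-SVP to M06-2X/6-31G(d)//B3LYP-D3(BJ)/def2-SVP the barrier, counted from the reactant at its lowest located minimum, rises by 6.5 kcal/mol; both barriers are in electronic energy in the gas phase. On the second, from B3LYP-D3(BJ)/def2-SVP to M06-2X/def2-TZVP//B3LYP-D3(BJ)/def2-SVP the barrier, counted from the reactant at its lowest located minimum, rises by 7.5 kcal/mol; both barriers are in electronic energy in the gas phase. The next single point has the basis set of the geometry's own level and a third functional, and here from B3LYP-D3(BJ)/def2-SVP to PBE0-D3(BJ)/def2-SVP//B3LYP-D3(BJ)/def2-SVP the barrier, counted from the reactant at its lowest located minimum, rises by 3.3 kcal/mol; both barriers are in electronic energy in the gas phase. The last single point has a fourth functional, on the basis set of the second shift, and there from B3LYP-D3(BJ)/def2-SVP to ωB97X-D/def2-TZVP//B3LYP-D3(BJ)/def2-SVP the barrier, counted from the reactant at its lowest located minimum, rises by 6.9 kcal/mol; both barriers are in electronic energy in the gas phase.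

Now the barriers themselves, in the same order of levels, with the geometry's own level at the head. On the geometries optimised at B3LYP-D3(BJ)/def2-SVP, the saddle point's and those of the minima on both sides, the barrier in electronic energy above the reactant at its lowest located minimum in the gas phase comes to 27.4 kcal/mol at B3LYP-D3(BJ)/def2-SVP, 33.9 kcal/mol at M06-2X/6-31G(d), 34.9 kcal/mol at M06-2X/def2-TZVP, 30.7 kcal/mol at PBE0-D3(BJ)/def2-SVP and 34.3 kcal/mol at ωB97X-D/def2-TZVP.

The last question concerns the two ends of the step. The reactant carries the double bonds C5 to C3 and C4 to C8, and the product carries the carbonyl group at C5 and the terminal double bond between C4 and C6. At the geometry's own level, the calculation puts the two ends at a reaction energy of -19.5 kcal/mol between the reactant and the product, each at its lowest located minimum, in electronic energy at B3LYP-D3(BJ)/def2-SVP in the gas phase. The two single points with the shared functional give a reaction energy of -18.9 kcal/mol between the reactant and the product, each at its lowest located minimum, in electronic energy at M06-2X/6-31G(d)//B3LYP-D3(BJ)/def2-SVP in the gas phase and a reaction energy of -17.4 kcal/mol between the reactant and the product, each at its lowest located minimum, in electronic energy at M06-2X/def2-TZVP//B3LYP-D3(BJ)/def2-SVP in the gas phase. The remaining two single points, in the order used above, give a reaction energy of -20.7 kcal/mol between the reactant and the product, each at its lowest located minimum, in electronic energy at PBE0-D3(BJ)/def2-SVP//B3LYP-D3(BJ)/def2-SVP in the gas phase and a reaction energy of -20.5 kcal/mol between the reactant and the product, each at its lowest located minimum, in electronic energy at ωB97X-D/def2-TZVP//B3LYP-D3(BJ)/def2-SVP in the gas phase.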